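The structures as drawn place several groups around the reacting atoms. In the reactant `C=[C:3]=[C:6](N)[NH:7][CH2:9]O`, C6 carries two nitrogen substituents: an unsubstituted amino group and the secondary nitrogen N7. N7 bears one hydrogen and the methylene carbon C9, and C9 in turn carries a hydroxyl group. C3 is the central carbon of an allene, doubly bonded to C6 on one side and to a terminal methylene on the other. In the product `[H]/[N:7]=[C:6](\N)[C:3](=C)[CH2:9]O` the hydroxymethyl group sits on C3, N7 keeps its hydrogen, and the terminal methylene remains doubly bonded to C3.

Setting the two drawings side by side gives the changes. C9-N7 breaks. C9-C3 forms. C6-C3 drops to a single bond. C6-N7 rises to a double bond. The four atoms C9, N7, C6 and C3 make up the ring of the transition state, so the hydroxymethyl carbon is exchanged between the two outer atoms of a three-atom unit.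

What would one expect from these drawings alone? The forecaster reasoned that a four-centre shift of an alkyl carbon is an unfavourable arrangement, so that the barrier should be high. It thought that two features should soften this cost. The forecaster argued that the hydroxyl oxygen could lend a lone pair to C9 as the old bond lengthens, and that C9 would take on cationic character. The forecaster pictured the fragment around N7 and C6, with its second amino group, as able to take up the departing electron pair. The forecaster judged C3 to be a willing partner for the new bond. With C9 thought to be partly cationic and weakly bound, both bonds to it were expected to be long, and the forming one was expected to be somewhat longer than the breaking one. The forecaster concluded that the old bond could release before the new one tightens, so that C9-N7 should stand further along in its change of bond order than C9-C3.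

The geometry of the saddle point comes next. The calculation gives lengths of 2.26 Å for C9-N7 and 2.44 Å for C9-C3 at the transition state. On the breaking bond: the forecast of 2.05 Å for C9-N7 is 0.21 Å shorter than the calculated value. On the forming bond: the forecast of 2.15 Å for C9-C3 is 0.29 Å shorter than the calculated value.

How far each bond has changed needs a definition: charges are IAO charges and bond orders are Wiberg bond orders in the IAO basis, at B3LYP-D3(BJ)/def2-SVP on the data set's geometries. The calculation assigns a bond order of 0.29 for C9-N7 at the transition state and a bond order of 0.38 for C9-C3. Expressed as shares of the change between reactant and product, C9-N7 has made 72% of its change in bond order, and C9-C3 has made 38% of its change in bond order. On the two bonds to C9: the blind forecast that C9-N7 would be further along than C9-C3 at the transition state holds: C9-N7 is further along than C9-C3 at the transition state. The remaining two bonds of the ring show a bond order of 1.14 for C6-C3 at the transition state and a bond order of 1.58 for C6-N7. As to where the saddle point stands between the two sides, on average the two forming and breaking bonds stand at 55% of their change in bond order, and this is a central transition state.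

The picture of a partly cationic migrating carbon raises the question of how charge is distributed over the ring. The calculation finds C9 with a charge of 0.06 e at the transition state, C3 with a charge of -0.28 e and N7 with a charge of -0.49 e. What these values say on ion-pair character is left open here; no charges of the reactant are at hand for comparison.

Only now the energies, with their convention: the level is B3LYP-D3/TZVP in the gas phase and the energies are given in electronic energy, unless something else is named; a barrier is counted from the reactant as the data set optimised it on its own. Bond orders and charges are ours, at B3LYP-D3(BJ)/def2-SVP on the geometries of the RGD1 data set; the energies are that set's own, at B3LYP-D3/TZVP; the set assigned the saddle point to this reaction with a trained classifier, and it reports no path followed from it at a DFT level. The data set lists this step in the opposite direction: the side told here as the reactant is the one that it lists as the product, and the barrier told here is counted from the data set's own energies of the saddle point and of that side. For the step as told, the calculation gives a barrier of 62.2 kcal/mol in electronic energy at B3LYP-D3/TZVP in the gas phase (above the reactant as the data set optimised it on its own). On this height: the blind forecast of 38.0 kcal/mol for the barrier in electronic energy at B3LYP-D3/TZVP in the gas phase (above the reactant as the data set optimised it on its own) lies 24.2 kcal/mol under the calculated value. The two sides compare through a reaction energy of -23.9 kcal/mol in electronic energy at B3LYP-D3/TZVP in the gas phase (between the molecules of the two sides, each as the data set optimised it on its own). For the way back the calculation gives an 86.1 kcal/mol reverse barrier in electronic energy at B3LYP-D3/TZVP in the gas phase (above the product as the data set optimised it on its own).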